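Given `C[C:3]([CH3:6])=[C:10](C)[CH-:5][N+:2]#[C:7]C1CC1>>C[C:3](=[CH2:6])/[C:10](C)=[CH:5]\[N:2]=[CH:7]\C1CC1`, how high a barrier must H6 cross on its way from C6 to C7?

As drawn, from left to right, this step is a [1,6] shift of hydrogen from a methyl group, cis to the dipole on the far carbon of the vinyl group, to the nitrile carbon of a C-vinyl nitrile ylide, giving a 2-azatriene.

Start with what you can read off the drawing. C3 carries two methyl groups, and C6 is one of them. C3 is double-bonded to C10, which bears a methyl group of its own and is joined to C5. C5 holds the formal negative charge and N2 the formal positive charge. N2 is triply bonded to the nitrile carbon, C7, and C7 carries the cyclopropyl group.

Which bonds have to change? H6-C7 forms and H6-C6 breaks. Along the chain, C6-C3 rises to a double bond, C3-C10 drops to a single bond, C10-C5 rises to a double bond and N2-C7 drops to a double bond. Three things stay open: how H6 sits between its two carbons at the transition state, how far each bond has come, and what the passage costs.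

So go to the transition state. How is H6 placed there? In the optimised structure, H6-C7 at the transition state, 1.44 Å, is longer than H6-C6, 1.29 Å. For scale, the path begins with H6-C6 measuring 1.11 Å at the reactant end of the path and finishes with H6-C7 measuring 1.11 Å at the product end of the path.

How far has each bond come? For that you need bond orders, and the charges are IAO charges and the bond orders are of Wiberg's kind, in the IAO basis, at B3LYP-D3(BJ)/def2-SVP. H6-C6 has made 42% of its change in bond order at the transition state, and H6-C7 has made 41% of its change in bond order. H6-C6 and H6-C7 are about equally far along at the transition state, with a synchronicity of 0.98 at the transition state.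

What about the chain between them? The saddle point has C6-C3 with a bond order of 1.24 at the transition state, C10-C5 with a bond order of 1.28 and C3-C10 with a bond order of 1.49. Beside these stands C5-N2 with a bond order of 1.42.

Does H6 carry charge across as it moves? The reactant has H6 with a charge of 0.13 e at the reactant end of the path, and the saddle point has H6 with a charge of 0.13 e at the transition state. At the receiving carbon, you compare C7 with a charge of -0.05 e at the reactant end of the path with C7 with a charge of 0.02 e at the transition state.

Where does the saddle point lie between reactant and product? The transition state is central, and the path has a single stage.

Now for the climb itself. Energies are given in electronic energy at ωB97M-V/def2-TZVP//B3LYP-D3(BJ)/def2-SVP in the gas phase and a barrier is counted from the reactant at its lowest located minimum, unless something else is named. For this passage of H6, the calculation gives a barrier of 14.2 kcal/mol above the reactant at its lowest located minimum, in electronic energy at ωB97M-V/def2-TZVP//B3LYP-D3(BJ)/def2-SVP in the gas phase.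

And where does the step end? The computed balance of the whole step is a -26.7 kcal/mol reaction energy between the reactant and the product, each at its lowest located minimum, in electronic energy at ωB97M-V/def2-TZVP//B3LYP-D3(BJ)/def2-SVP in the gas phase.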